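Which groups stand next to the reacting atoms in `N=[C:6]=[N:2]C[C:5](O)=[O:4]>>[H]/N=[C:6]1/[O:4][C:5]2(O)C[N:2]12`? A carboxylic acid and a carbodiimide stand there, joined by one methylene group.

Sorted by what happens to the bonds, this step stands with steps that start from one molecule, from two public data sets, recomputed alike, in which likewise a carbon-nitrogen bond forms, a carbon-oxygen bond forms, a carbon-nitrogen double bond becomes a single bond and a carbon-oxygen double bond becomes a single bond. Membership goes by the changing bonds and by which of them share an atom, not by what else the molecule bears; the largest member has 8 non-hydrogen atoms.

What does each reacting atom carry in the reactant? N2 is the inner nitrogen of the carbodiimide: it has a double bond to C6 and a single bond to the methylene carbon. C6 is the central carbon of that group, and its second double bond goes to the terminal nitrogen, which bears one hydrogen. C5 is the acid carbon, bonded to the methylene carbon and a hydroxyl group, with a double bond to O4. O4 bears nothing else.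

Which bonds change, and between which atoms? C5-N2 forms, and C6-O4 forms. C5-O4 drops to a single bond, and N2-C6 drops to a single bond.

What is new in the product? It is a bicycle. C5-N2 closes a three-membered ring with the methylene carbon, and C6-O4 closes a four-membered ring of C5, O4, C6 and N2, with C5-N2 as the edge shared by both rings. C5 now bears four single bonds, N2 three and O4 two, and the terminal nitrogen on C6 stands outside the rings as an imine.

Geometries from B3LYP-D3(BJ)/def2-SVP; on them electronic energies in the gas phase, barriers from the minimum at the reactant end of the path.

Between B3LYP/def2-SVP and B3LYP-D3(BJ)/def2-SVP this step's barrier moves by +0.2 kcal/mol: from 60.2 kcal/mol to 60.4 kcal/mol. That move has a median of -0.1 kcal/mol in its class (36 steps computed alike) and runs from -0.9 kcal/mol to +0.3 kcal/mol in eight of ten: this step lies inside that span. The class's median move is small, -0.1 kcal/mol, so it is the allowance that counts; take the barrier at B3LYP/def2-SVP of a next step computed alike and add the median of its class; the barrier at B3LYP-D3(BJ)/def2-SVP should lie within 0.8 kcal/mol of that: of the steps counted, eight of ten or more bear that out. With nothing added this step's barriers at B3LYP/def2-SVP and at B3LYP-D3(BJ)/def2-SVP lie 0.2 kcal/mol apart; once the median is added the distance is 0.3 kcal/mol (the sum: 60.1 kcal/mol): within the allowance; here the barrier at B3LYP/def2-SVP taken as it is lies nearer than the sum. The 36 steps counted include this step.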